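Take the drawing first: `O=C(N[C@@H]1CC[N:1]([C:5]2([C:7](=O)[NH2:3])[CH2:6][CH2:11][CH2:10][CH2:4][CH2:8]2)C1=[O:9])[C@@H]1CCCN1`. You asked what moves in it, and the answer waits at its far end. Begin at the pyrrolidine ring, whose ring nitrogen carries a bare hydrogen. The ring carbon beside that nitrogen holds a carbonyl group, and this carbonyl leads through an amide nitrogen into a lactam ring. Follow the lactam round its methylene groups to N1, the ring nitrogen, which also bears the carbonyl carbon with O9. From N1 a single bond runs out to C5, a carbon with no hydrogen at all. C5 holds the primary amide through C7, and the amide nitrogen N3 carries H3. C5 is also the entry to the chain C5-C8-C4-C10-C11-C6, which closes back on C5 through C6. No bond forms or breaks: this is a cyclohexane ring moving out of its chair. Every atom of that ring except C5 is a methylene carbon, and both substituents stand on C5. OrbMol v2 (a neural network potential) provided both geometries and energies. The drawing leaves several questions open. Which group on C5 stands axial, and which equatorial? What shape does the ring reach? Does H3 stay in touch with O9 on the lactam? What does the motion cost? In the chair, C7 on C5 is axial and N1 on C5 is equatorial. Whether this chair is the lower of the two was not computed. The two minima are a chair and a twist-boat. The ring's puckering amplitude reads 0.57 Å at the top, against 0.57 Å in the chair and 0.79 Å in the twist-boat. The contact H3···O9 comes to 2.8 Å at the top, against 2.0 Å in the chair and 2.1 Å in the twist-boat. The scale is gas-phase electronic energy, from the first minimum. The motion begins with a climb of 12.2 kcal/mol to the saddle point. The path started from one starting conformer. The second minimum sits 5.7 kcal/mol above the first, and from there the ring faces a return barrier of 6.5 kcal/mol. The potential stands in for ωB97M-V in def2-TZVPD. C7-C5 turns as well on the way. This is the first leg of a ring inversion; the way on to the other chair was not computed.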